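`CC/[CH:2]=[N+:9](/C)[O-:6].CS(=O)(=O)[C:1](C)=[CH2:7]`

Bonds to make: C2-C1 and O6-C7, both new, in `CC/[CH:2]=[N+:9](/C)[O-:6].CS(=O)(=O)[C:1](C)=[CH2:7]>>CC[C@H:2]1[N:9](C)[O:6][CH2:7][C@:1]1(C)S(C)(=O)=O`. C2-N9 drops to a single bond. C1-C7 drops to a single bond. On the left N9 carries a formal plus charge and O6 a formal minus charge; on the right both are neutral. C2 bears the ethyl group and a hydrogen, and N9 bears a methyl group. C1 bears a methyl group and the methylsulfonyl group, and C7 is the methylene end. In the product, the atoms C2, N9, O6, C7 and C1 make up a five-membered ring. The step drawn here, read from left to right, is a 1,3-dipolar cycloaddition of a nitrone to an alkene. The transition state here is endo, with the methylsulfonyl group as reference group and the reacting atoms in a ring of five atoms.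

Note to self: the phrase "the barrier" hides a choice. How high is this saddle point? What happens to that height as the kind of energy changes? Which value belongs in a sentence about the barrier?

Ground rule for everything below: here the level is ωB97M-V/def2-TZVP//B3LYP-D3(BJ)/def2-SVP in the gas phase, energies are told in electronic energy and a barrier is measured from the separated molecules, save where something else is named. On that convention, the saddle point has a barrier of 8.6 kcal/mol at ωB97M-V/def2-TZVP//B3LYP-D3(BJ)/def2-SVP in the gas phase, in electronic energy, above the separated molecules. Now walk along the kinds of energy, keeping the saddle point the same. With zero-point energy included, the step shows a barrier of 10.4 kcal/mol at ωB97M-V/def2-TZVP//B3LYP-D3(BJ)/def2-SVP in the gas phase, in electronic energy with zero-point energy, above the separated molecules. Enthalpy is next, and the step shows a barrier of 9.7 kcal/mol at ωB97M-V/def2-TZVP//B3LYP-D3(BJ)/def2-SVP in the gas phase, in enthalpy, above the separated molecules.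

The free energy of activation is the difference in Gibbs free energy between the saddle point and the separated reactants at a given temperature and standard state, the quantity that enters the rate expression of transition state theory. The harmonic version comes out as a barrier of 24.2 kcal/mol at ωB97M-V/def2-TZVP//B3LYP-D3(BJ)/def2-SVP in the gas phase, in free energy (harmonic, 1 atm), above the separated molecules. Worth writing down as a shift too: going from electronic energy to free energy (harmonic, 1 atm) at B3LYP-D3(BJ)/def2-SVP in the gas phase raises the barrier, counted from the separated molecules, by 15.6 kcal/mol.

Low modes next: treated after Grimme, they give a barrier of 24.7 kcal/mol at ωB97M-V/def2-TZVP//B3LYP-D3(BJ)/def2-SVP in the gas phase, in free energy (low modes after Grimme, 1 atm), above the separated molecules. The standard state comes at the end of the walk. For the harmonic treatment on the molar standard state, the step has a barrier of 22.3 kcal/mol at ωB97M-V/def2-TZVP//B3LYP-D3(BJ)/def2-SVP in the gas phase, in free energy (harmonic, 1 M), above the separated molecules. For Grimme's low modes on that same standard state, the step has a barrier of 22.8 kcal/mol at ωB97M-V/def2-TZVP//B3LYP-D3(BJ)/def2-SVP in the gas phase, in free energy (low modes after Grimme, 1 M), above the separated molecules.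

Where does the step lead? The step has a -21.9 kcal/mol reaction energy at ωB97M-V/def2-TZVP//B3LYP-D3(BJ)/def2-SVP in the gas phase, in electronic energy, between the minima at the two ends of the path. It also has a -16.3 kcal/mol reaction energy at B3LYP-D3(BJ)/def2-SVP in the gas phase, in electronic energy, between the minima at the two ends of the path.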